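Here is the step, for our catalytic route: `[Rh+2:2]<-1<-2<-3<-4([O:4]C(=[O:3])C(C)(C)C)(<-[c]5([c]4(C)[c-]3(C)[c]1(C)[c]25C)C)<-[n:6]1c(ncc2c1nc(C)cc2)-c1c(ccc[cH:5]1)OC>>[Rh+2:2]<-1<-2<-3<-4<-5([c:5]6cccc(c6-c6ncc7ccc(nc7[n:6]65)C)OC)(<-[c]5(C)[c]1([c]4([c-]3(C)[c]52C)C)C)<-[O:4]=C(C(C)(C)C)[OH:3]`
A neural network potential named OrbMol v2 provided both geometries and energies.
Begin at the far end, at the methyl group on the pyridine ring. That ring is fused to a six-membered ring with two nitrogens, and N6 of this second ring lends its electrons to Rh2. The carbon between those two nitrogens carries a benzene ring, with a methoxy group on one ortho carbon and C5-H5 on the other. That places H5 within reach of the metal and of the group beside it.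
In the starting complex Rh2 carries pentamethylcyclopentadienyl and pivalate. In the pivalate, O4 sits on the metal and O3 is the carbonyl oxygen.
As drawn, Rh2-C5 and H5-O3 form, and C5-H5 breaks.
The step is a carbon-hydrogen cleavage at rhodium in which a bound carboxylate takes the hydrogen.
After the step, Rh2, N6, the carbon between the nitrogens and two benzene carbons make up a five-membered ring, and pivalic acid stays on the metal through O4, with the former H5 on O3.
Two things remain open from the drawing. How far along is the hydrogen at the saddle point, and does O4 keep its hold? What does the crossing cost?
Rh2-C5 runs from 2.71 Å before the step to 2.23 Å at the saddle and to 2.03 Å after the step.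
C5-H5 moves from 1.09 Å before the step to 1.34 Å in the transition structure, and H5-O3 is 1.31 Å at the transition state and 0.98 Å after the step.
Rh2-O4 moves from 2.05 Å through 2.10 Å in the transition state to 2.17 Å.
At the transition state the angle C5-H5-O3 comes to 164°, and at the saddle point the angle O4-Rh2-C5 comes to 100°.
The angle N6-Rh2-C5 is 76° at the transition state and 78° after the step.
Two conventions matter before the energies. The system is a singly charged cation, computed without a counterion.
OrbMol v2 was fitted to ωB97M-V/def2-TZVPD, and a small network trained at this level on like steps corrected its electronic energies.
The start is the form with one carboxylate arm free, and the cost of reaching it from the chelate is left out.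
The measure is gas-phase electronic energy, from the starting form.
The forward step carries a 9.1 kcal/mol barrier.
The barrier rests on one starting conformer.
Counted from the start, the final form is 6.6 kcal/mol lower, and the product faces a barrier that comes to 15.7 kcal/mol for the way back.
Zero-point energy is missing from the electronic energies, while a hydrogen moves in this step.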